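The ring of atoms in which the bonds change at the saddle point of `C[CH:2]=[N+:3]=[N-:1].C[Si](C)(C)CC[C:7]#[CH:8]>>C[Si](C)(C)CC[C:7]1=[CH:8][N:1]=[N:3][C@H:2]1C` has five members: C2, N3 and N1 from the first reactant, C7 and C8 from the second. As drawn, from left to right, this step is a 1,3-dipolar cycloaddition of a diazo compound to an alkyne. Read from the drawn structures, C2-C7 and N1-C8 are the two new bonds. C2-N3 drops to a single bond. C7-C8 is drawn as a triple bond on the left and as a double bond on the right. The formal charges that N3 and N1 carry on the left are absent on the right, where C2 bears the methyl group and C7 bears the chain that ends in the trimethylsilyl group.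

The saddle point and the minima on both sides were optimised at B3LYP-D3(BJ)/def2-SVP, and every other level in this discussion is a single point on those structures. How high is the barrier to closing this ring at the level of the optimisation? What do the single points give for that barrier and for the reaction energy, and in which direction does each one stand from the reference?

Unless something else is named, barriers are counted from the separated molecules and given in electronic energy, in the gas phase, at B3LYP-D3(BJ)/def2-SVP. For the level of the optimisation, the calculation arrives at a barrier that comes to 12.8 kcal/mol in electronic energy above the separated molecules at B3LYP-D3(BJ)/def2-SVP in the gas phase. The whole step comes with a -57.6 kcal/mol reaction energy in electronic energy between the separate, relaxed molecules of the two sides at B3LYP-D3(BJ)/def2-SVP in the gas phase.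

What does the barrier come to on another basis set? The single points begin there, with a barrier that comes to 17.7 kcal/mol in electronic energy above the separated molecules at B3LYP/6-31G(d)//B3LYP-D3(BJ)/def2-SVP in the gas phase. For the whole step the same single point returns a -52.2 kcal/mol reaction energy in electronic energy between the separate, relaxed molecules of the two sides at B3LYP/6-31G(d)//B3LYP-D3(BJ)/def2-SVP in the gas phase. With B3LYP-D3(BJ)/def2-SVP as the reference, B3LYP/6-31G(d)//B3LYP-D3(BJ)/def2-SVP gives a barrier, counted from the separated molecules, that is 4.9 kcal/mol higher, in electronic energy in the gas phase.

Two levels keep the basis set of the optimisation and change the functional. The first of them yields a barrier that comes to 12.1 kcal/mol in electronic energy above the separated molecules at PBE0-D3(BJ)/def2-SVP//B3LYP-D3(BJ)/def2-SVP in the gas phase. Its value for the whole step is a -65.9 kcal/mol reaction energy in electronic energy between the separate, relaxed molecules of the two sides at PBE0-D3(BJ)/def2-SVP//B3LYP-D3(BJ)/def2-SVP in the gas phase. With B3LYP-D3(BJ)/def2-SVP as the reference, PBE0-D3(BJ)/def2-SVP//B3LYP-D3(BJ)/def2-SVP moves the barrier, counted from the separated molecules, by no more than 0.7 kcal/mol, in electronic energy in the gas phase: the two values count as about the same. The second of them yields a barrier that comes to 15.5 kcal/mol in electronic energy above the separated molecules at ωB97X-D/def2-SVP//B3LYP-D3(BJ)/def2-SVP in the gas phase. For the whole step it returns a -63.7 kcal/mol reaction energy in electronic energy between the separate, relaxed molecules of the two sides at ωB97X-D/def2-SVP//B3LYP-D3(BJ)/def2-SVP in the gas phase. With B3LYP-D3(BJ)/def2-SVP as the reference, ωB97X-D/def2-SVP//B3LYP-D3(BJ)/def2-SVP gives a barrier, counted from the separated molecules, that is 2.7 kcal/mol higher, in electronic energy in the gas phase.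

And with functional and basis set both changed? The last single point yields a barrier that comes to 15.8 kcal/mol in electronic energy above the separated molecules at ωB97M-V/def2-TZVP//B3LYP-D3(BJ)/def2-SVP in the gas phase. Its value for the whole step is a -59.5 kcal/mol reaction energy in electronic energy between the separate, relaxed molecules of the two sides at ωB97M-V/def2-TZVP//B3LYP-D3(BJ)/def2-SVP in the gas phase. With B3LYP-D3(BJ)/def2-SVP as the reference, ωB97M-V/def2-TZVP//B3LYP-D3(BJ)/def2-SVP gives a barrier, counted from the separated molecules, that is 3.0 kcal/mol higher, in electronic energy in the gas phase.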